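How can the diene `C=CC(=C)C#N` add to one vinyl group of `C=CC(=O)C=C`, and what barrier does each resulting path have?

All four paths start from the same two molecules and share one kind of step, a cycloaddition. The diene, labelled, is `N#C[C:2]([CH:8]=[CH2:6])=[CH2:9]`: C9 and C6 are its two methylene ends, C2 carries the cyano group, and C8 is the other inner carbon. The partner, labelled, is `C=CC(=O)[CH:1]=[CH2:3]`: C1 is the vinyl carbon joined to the carbonyl group, and C3 is the methylene end of the same vinyl group. The second vinyl group takes no part and is still there in every product. On all four paths the diene reacts s-cis, and the reacting atoms form a ring of six atoms at the transition state. Two new carbon-carbon bonds form on each path. Each path also turns C8-C2 into a double bond, while C6-C8, C2-C9 and C1-C3 each drop to a single bond.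

The fork lies in which end meets which. The meta paths form C6-C3 and C9-C1. In the ring of `C=CC(=O)[C@@H:1]1[CH2:3][CH2:6][CH:8]=[C:2](C#N)[CH2:9]1`, C9 stands directly between C1 and C2. The para paths form C6-C1 and C9-C3. In the ring of `C=CC(=O)[C@@H:1]1[CH2:6][CH:8]=[C:2](C#N)[CH2:9][CH2:3]1`, C6 and C8 stand between C1 and C2 on one side, and C3 and C9 on the other. Each of these two pairings then goes by two names, exo and endo, with the same bonds changing under both names. The exo meta path ends in the structure above, and the endo meta path ends in `C=CC(=O)[C@H:1]1[CH2:3][CH2:6][CH:8]=[C:2](C#N)[CH2:9]1`, drawn with the opposite configuration at C1. These meta drawings are mirror images, and the hand drawn is arbitrary, since each meta path gives both enantiomers. The exo para and endo para paths end in one and the same drawn structure.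

That leaves three open questions. How far has each new bond come at each transition state? What barrier does each path have? Do those barriers separate the paths?

For the bonds and charges, the bond orders are of Wiberg's kind, in the IAO basis and the charges are IAO charges, at B3LYP-D3(BJ)/def2-SVP. How far have the new bonds come on the meta pairing? C6-C3 has covered 40% of the way to its product bond order at the transition state of the exo meta path, and C9-C1 has covered 27% of the way to its product bond order. The two vinyl carbons in that structure carry -0.19 e on C1 and -0.23 e on C3. For the endo name, C6-C3 has covered 42% of the way to its product bond order at the transition state of the endo meta path, and C9-C1 has covered 25% of the way to its product bond order. At the transition state of the endo meta path, C9-C1 is less advanced than C6-C3. The vinyl carbons there carry -0.18 e on C1 at the transition state of the endo meta path and -0.23 e on C3.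

And on the para pairing? C6-C1 has covered 21% of the way to its product bond order at the transition state of the exo para path, and C9-C3 has covered 45% of the way to its product bond order. C9-C3 is further along than C6-C1 at the transition state of the exo para path. Its vinyl carbons carry -0.18 e on C1 at the transition state of the exo para path and -0.23 e on C3. For the endo name, C6-C1 has covered 19% of the way to its product bond order at the transition state of the endo para path, and C9-C3 has covered 45% of the way to its product bond order. C9-C3 is further along than C6-C1 at the transition state of the endo para path. The vinyl carbons there carry -0.17 e on C1 at the transition state of the endo para path and -0.23 e on C3.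

Where on the path do these four structures stand? The transition state is early in all four paths.

Now the energies. What follows is electronic energy at ωB97M-V/def2-TZVP on geometries from B3LYP-D3(BJ)/def2-SVP in the gas phase wherever nothing else is named, with each barrier counted from the separated molecules. For the four paths, in rising order of the barrier in electronic energy above the separated molecules at ωB97M-V/def2-TZVP//B3LYP-D3(BJ)/def2-SVP in the gas phase: the endo meta path, 14.1 kcal/mol, and the exo para path, 14.2 kcal/mol, and the endo para path, 14.3 kcal/mol, and the exo meta path, 14.5 kcal/mol, about the same. Set side by side, the barrier in electronic energy above the separated molecules at ωB97M-V/def2-TZVP//B3LYP-D3(BJ)/def2-SVP in the gas phase of the endo meta path and that of the exo para path lie 0.1 kcal/mol apart, which counts as about the same. On the choice between these two, the endo meta path and the exo para path lie too close to name a winner. Across all four names the calculation has a range of 0.4 kcal/mol between the lowest and the highest value of the barrier in electronic energy above the separated molecules at ωB97M-V/def2-TZVP//B3LYP-D3(BJ)/def2-SVP in the gas phase in the series.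

What separates the two sides of each path in energy? In rising order of the reaction energy in electronic energy between the separate, relaxed molecules of the two sides at ωB97M-V/def2-TZVP//B3LYP-D3(BJ)/def2-SVP in the gas phase: the endo para path, -49.2 kcal/mol, and the exo para path, -49.2 kcal/mol, and the endo meta path, -48.5 kcal/mol, and the exo meta path, -48.5 kcal/mol, about the same.

How do the barriers read with the method used for the geometries? Here the calculation has a barrier on the exo meta path of 8.0 kcal/mol in electronic energy above the separated molecules at B3LYP-D3(BJ)/def2-SVP in the gas phase. Next comes a barrier on the endo meta path of 7.2 kcal/mol in electronic energy above the separated molecules at B3LYP-D3(BJ)/def2-SVP in the gas phase. Beside these stands a barrier on the exo para path of 6.8 kcal/mol in electronic energy above the separated molecules at B3LYP-D3(BJ)/def2-SVP in the gas phase. With them goes a barrier on the endo para path of 6.8 kcal/mol in electronic energy above the separated molecules at B3LYP-D3(BJ)/def2-SVP in the gas phase.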